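In the reaction `N#CC[N:2]=[N+:7]=[N-:4].CCC[CH:1]=[CH2:9]>>CCC[C@@H:1]1[N:4]=[N:7][N:2](CC#N)[CH2:9]1`, a cyanomethyl group sits on N2, the substituted end of the azide, and a propyl group sits on C1, one of the two alkene carbons. The step drawn here, read from left to right, is a 1,3-dipolar cycloaddition of an azide to an alkene.

The azide, `N#CC[N:2]=[N+:7]=[N-:4]`, is azidoacetonitrile: a chain of three nitrogens, N2, N7 and N4, drawn with a double bond from N2 to N7 and another from N7 to N4, a formal positive charge on the central N7 and a formal negative charge on the terminal N4. N4 carries no substituent. The methylene group of the cyanomethyl unit stands between N2 and the cyano group. The alkene, `[CH2:9]=[CH:1]CCC`, has its double bond between C1, which bears one hydrogen and the propyl chain, and C9, a methylene end with two hydrogens.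

Two bonds form, and each joins an end of the azide to a carbon of the alkene: N2-C9 links the substituted nitrogen to the methylene end, and N4-C1 links the unsubstituted nitrogen to the propyl-bearing carbon. At the saddle point the reacting atoms form a ring of five atoms. In the same step N2-N7 drops to a single bond and C9-C1 drops to a single bond.

The product holds a new five-membered ring of C1, N4, N7, N2 and C9, with no formal charges and a double bond drawn between N4 and N7. N2 now bears the cyanomethyl group, and C1, a stereocentre as drawn, bears the propyl chain, one hydrogen, N4 and C9.

Gas phase, electronic energies, barriers from the separated molecules; the geometries come from B3LYP-D3(BJ)/def2-SVP. +3.5 kcal/mol: by so much this step's barrier moves from B3LYP-D3(BJ)/def2-SVP, 11.7 kcal/mol, to B3LYP-D3(BJ)/def2-TZVP, 15.2 kcal/mol. Eight of ten of the 443 steps of its class computed alike show a move between +3.4 kcal/mol and +5.3 kcal/mol, with a median of +4.2 kcal/mol: this step lies inside that span. Add the class's median to a barrier at B3LYP-D3(BJ)/def2-SVP: in eight of ten or more of these steps the sum lay within 1.1 kcal/mol of the barrier at B3LYP-D3(BJ)/def2-TZVP; on a next step of the class allow for as much. On this step itself 11.7 kcal/mol with the median added gives 15.9 kcal/mol, 0.7 kcal/mol from the 15.2 kcal/mol at B3LYP-D3(BJ)/def2-TZVP: within that allowance.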